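Start with the ring and with what hangs on it. Here is the reactant with its reacting atoms labelled: `CC(=O)O[C:9]1=[CH:1][C@H:6](C)[S:8](=O)(=O)[CH2:5]1`. You are looking at a ring of five atoms: S8, C6, C1, C9 and C5. The sulfur S8 carries two oxygens, each drawn with a double bond, and it is bonded to two ring carbons, C5 and C6. What sits on those two carbons? C6 bears a methyl group and one hydrogen, while C5 is a plain methylene. So the two carbons that hold the sulfur are not alike, and that is worth keeping in mind. Next to them lie the two carbons of the ring double bond. C1 bears one hydrogen and stands next to C6. C9 stands next to C5 and carries the ester group, attached through its oxygen.

Now the whole step as drawn: `CC(=O)O[C:9]1=[CH:1][C@H:6](C)[S:8](=O)(=O)[CH2:5]1>>CC(=O)O[C:9](/[CH:1]=[CH:6]/C)=[CH2:5].O=[S:8]=O`. The step drawn here, read from left to right, is a cheletropic loss of sulfur dioxide from a 3-sulfolene to a diene.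

Compare the two sides and you can list what has to happen. On the right, the sulfur has gone with its two oxygens as `O=[S:8]=O`, and the carbon chain remains as `[CH2:5]=[C:9](/[CH:1]=[CH:6]/C)OC(C)=O`, with the methyl group on one end of the diene and the ester group on an inner carbon. Two bonds break, C6-S8 and C5-S8. C6-C1 rises to a double bond, C9-C5 rises to a double bond, and C1-C9 drops to a single bond.

What would you have said from these structures alone? The forecaster reasoned that both carbon-sulfur bonds would break in one single event with no intermediate. The forecaster pictured a path with one barrier. Then there are the two different ends of the ring. The forecaster reasoned that the methyl group on C6 would stabilise the character developing at that carbon, so C6-S8 should stretch ahead of C5-S8. Where should the transition state lie? The forecaster argued that both bonds would have to lengthen before the diene could take shape. It concluded that the transition state should sit roughly midway between the ring and the separated products. And the height? The forecaster assumed that the one alkyl group would ease the cleavage, and it guessed a definite figure for the barrier.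

Now leave the expectations behind and walk along the path from the ring end. You need two conventions for what comes next. The level is B3LYP-D3(BJ)/def2-SVP in the gas phase and the energies are given in electronic energy, unless something else is named; a barrier is counted from the minimum at the reactant end of the path. Charges are IAO charges and bond orders are Wiberg bond orders in the IAO basis.

Keep your eyes on the two carbon-sulfur bonds, the ones that hold the sulfur to the ring. Where do they stand on the way up? 50% into the stretch of the path in which the bonds change, the electronic energy at B3LYP-D3(BJ)/def2-SVP in the gas phase stands at 19.0 kcal/mol above the minimum at the reactant end of the path; C6-S8 is 2.40 Å long (bond order 0.33), C5-S8 is 2.09 Å long (0.50).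

Now find the highest point of the path. The transition state lies at 55% of the stretch of the path in which the bonds change. The blind forecast that the transition state would be central holds: judged by how far the bond changes have come, the transition state is central.

How high does the path reach there? The calculation gives a 19.2 kcal/mol barrier in electronic energy above the minimum at the reactant end of the path at B3LYP-D3(BJ)/def2-SVP in the gas phase. Beside that figure stands a 32.3 kcal/mol barrier in electronic energy above the minimum at the reactant end of the path at ωB97M-V/def2-TZVP//B3LYP-D3(BJ)/def2-SVP in the gas phase. The blind forecast of 30.0 kcal/mol for the barrier in electronic energy above the minimum at the reactant end of the path at B3LYP-D3(BJ)/def2-SVP in the gas phase came out 10.8 kcal/mol too high.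

Do the two carbon-sulfur bonds change together or one after the other? Take each bond in turn. C6-S8 is half changed at 47% of the stretch of the path in which the bonds change, and C5-S8 is half changed at 58% of that stretch. The blind forecast that C6-S8 would change before C5-S8 along the path has the numbers leaning in its favour: they put C6-S8 ahead, though not by enough on every measure for a firm call.

What about the overall shape of the profile? The forecast that the path would run in one stage holds: the path has a single stage.

Past the saddle point, look at the same two bonds once more, and at the energy beside them. 76% into the stretch of the path in which the bonds change, the electronic energy at B3LYP-D3(BJ)/def2-SVP in the gas phase stands at 15.2 kcal/mol above the minimum at the reactant end of the path; C6-S8 is 2.67 Å long (bond order 0.11), C5-S8 is 2.45 Å long (0.20). The point at 76% of that stretch is not the path's end: its energy stands 15.4 kcal/mol above the minimum at the product end of the path. The step comes out with a -0.2 kcal/mol reaction energy in electronic energy between the minima at the two ends of the path at B3LYP-D3(BJ)/def2-SVP in the gas phase. With the geometries unchanged, a better level, ωB97M-V/def2-TZVP, gives this step a reaction energy of +13.5 kcal/mol. In electronic energy the step is therefore uphill, not downhill.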